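`C[C@@H:1]([O:4]N)[CH2:2][CH:5]=O`

The bonds C5-O4, C2-C5 and C1-O4 are the ones to be made and broken in `C[C@@H:1]([O:4]N)[CH2:2][CH:5]=O>>C[CH:1]=[CH2:2].N[O:4][CH:5]=O`. A class here gathers steps in which the same bonds change; in this step a carbon-oxygen bond forms, a carbon-carbon bond breaks, a carbon-oxygen bond breaks and a carbon-carbon single bond becomes a double bond; its fellow members are steps that start from one molecule, from two public data sets, recomputed here. Membership goes by the changing bonds and by which of them share an atom, not by what else the molecule bears; the largest member has 10 non-hydrogen atoms. The single reactant, `C[C@H:1]([CH2:2][CH:5]=O)[O:4]N`, is an open-chain aldehyde with four carbons in its chain and an aminooxy group on the third of them. C5 is the aldehyde carbon, bearing one hydrogen and the carbonyl oxygen, and it is joined to the methylene carbon C2. C2 links C5 to C1. C1 is the stereocentre of the molecule: it bears one hydrogen, a methyl group, C2 and O4. O4 is the oxygen of the aminooxy group, bonded to C1 and to the amino nitrogen. In the drawn chain, C2 and C1 stand between C5 and O4. At the saddle point, C1, C2, C5 and O4 make up a ring of four atoms. C2-C5 breaks and C1-O4 breaks, and two molecules result. In propene, `[CH2:2]=[CH:1]C`, C1-C2 rises to a double bond, and C1 bears the methyl group and one hydrogen, with its stereocentre gone. In the other product, `N[O:4][CH:5]=O`, the formate ester of hydroxylamine, the new bond C5-O4 joins the formyl carbon to the oxygen that carries the amino group. The geometries come from B3LYP-D3(BJ)/def2-SVP; the barriers, electronic energies in the gas phase, count from the minimum at the reactant end of the path. From B3LYP-D3(BJ)/def2-SVP to ωB97M-V/def2-TZVP this step's barrier goes from 50.2 kcal/mol to 53.8 kcal/mol: by +3.6 kcal/mol. Among the 343 steps of its class computed alike the median move is +3.6 kcal/mol; between +0.9 kcal/mol and +6.6 kcal/mol lie eight of ten: this step lies inside that span. For a next step of this class computed alike, add the class's median to its barrier at B3LYP-D3(BJ)/def2-SVP and allow 3.0 kcal/mol either way for the barrier at ωB97M-V/def2-TZVP: eight of ten or more of the counted steps lay inside. This step's own barriers, 50.2 kcal/mol at B3LYP-D3(BJ)/def2-SVP and 53.8 kcal/mol at ωB97M-V/def2-TZVP, differ by 3.6 kcal/mol; adding the median gives 53.8 kcal/mol and leaves 0.0 kcal/mol: within the allowance. This step is itself among the 343 steps counted.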